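Look first at what sits on the reacting atoms of `COC[C:6]([N:8](C)[CH2:7][CH:4]=[CH2:2])=[CH2:9]`. N8 carries a methyl group, the allyl chain that starts at C7, and the vinylic carbon C6. C6 holds a methoxymethyl group and a double bond to the methylene end C9. Now follow the chain round: C9, C6, N8, C7, C4, C2. The reacting atoms make a ring of six at the transition state, and its shape is a boat.

Which bonds must change? C9-C2 forms and N8-C7 breaks. C6-N8 rises to a double bond, and C7-C4 rises to a double bond as well. C9-C6 drops to a single bond, and so does C4-C2. You end at `COC/[C:6](=[N:8]\C)[CH2:9][CH2:2][CH:4]=[CH2:7]`.

What would you expect with no computer at hand? A forecaster who saw only the structures reasoned that the new carbon-nitrogen double bond should be stronger than the carbon-carbon double bond given up. It reasoned also that the new carbon-carbon single bond should be stronger than the carbon-nitrogen single bond that goes, so it expected a strong release of energy. For the climb, the forecaster argued that the lone pair on nitrogen would push electron density toward C9 and would ease both the bond making and the bond breaking. It thought that the boat shape would cost something extra over a chair, and it expected a barrier set somewhat above a chair's.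

Before any energy, fix the convention: what follows is electronic energy at ωB97M-V/def2-TZVP on geometries from B3LYP-D3(BJ)/def2-SVP in the gas phase wherever nothing else is named, with each barrier counted from the reactant at its lowest located minimum. How high is the climb for this boat? The saddle point stands on a barrier in electronic energy above the reactant at its lowest located minimum at ωB97M-V/def2-TZVP//B3LYP-D3(BJ)/def2-SVP in the gas phase that comes to 43.7 kcal/mol. On the height, the blind forecast of 28.0 kcal/mol for the barrier in electronic energy above the reactant at its lowest located minimum at ωB97M-V/def2-TZVP//B3LYP-D3(BJ)/def2-SVP in the gas phase was 15.7 kcal/mol too low. And where do the two sides lie? Between enamine and imine the calculation finds a reaction energy of -7.0 kcal/mol in electronic energy between the separate, relaxed molecules of the two sides at ωB97M-V/def2-TZVP//B3LYP-D3(BJ)/def2-SVP in the gas phase. The blind forecast of -21.0 kcal/mol for the reaction energy in electronic energy between the separate, relaxed molecules of the two sides at ωB97M-V/def2-TZVP//B3LYP-D3(BJ)/def2-SVP in the gas phase was 14.0 kcal/mol too low.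

From where else can you count? The path's own starting minimum yields a barrier in electronic energy above the minimum at the reactant end of the path at ωB97M-V/def2-TZVP//B3LYP-D3(BJ)/def2-SVP in the gas phase that comes to 43.0 kcal/mol.

Now keep the geometries and change the level: the barrier in electronic energy above the reactant at its lowest located minimum in the gas phase, always with the saddle point and the minima on both sides as optimised at B3LYP-D3(BJ)/def2-SVP, comes to 38.9 kcal/mol at B3LYP-D3(BJ)/def2-SVP, 42.8 kcal/mol at M06-2X/6-311+G(d,p), 40.4 kcal/mol at PBE0-D3(BJ)/def2-SVP, 43.7 kcal/mol at ωB97X-D/6-311+G(d,p) and 43.7 kcal/mol at ωB97M-V/def2-TZVP. Against the geometry's own level, going from B3LYP-D3(BJ)/def2-SVP to PBE0-D3(BJ)/def2-SVP//B3LYP-D3(BJ)/def2-SVP, in electronic energy in the gas phase, raises the barrier, counted from the reactant at its lowest located minimum, by 1.6 kcal/mol. Next, going from B3LYP-D3(BJ)/def2-SVP to M06-2X/6-311+G(d,p)//B3LYP-D3(BJ)/def2-SVP, in electronic energy in the gas phase, raises the barrier, counted from the reactant at its lowest located minimum, by 3.9 kcal/mol. Then, going from B3LYP-D3(BJ)/def2-SVP to ωB97X-D/6-311+G(d,p)//B3LYP-D3(BJ)/def2-SVP, in electronic energy in the gas phase, raises the barrier, counted from the reactant at its lowest located minimum, by 4.8 kcal/mol.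

What does a surrounding medium do? For toluene, going from the gas phase to the SMD (solvation model based on density) continuum model of toluene at B3LYP-D3(BJ)/def2-SVP, in electronic energy, moves the barrier, counted from the reactant at its lowest located minimum, by 0.1 kcal/mol, which counts as about the same. For acetonitrile, going from the gas phase to the SMD (solvation model based on density) continuum model of acetonitrile at B3LYP-D3(BJ)/def2-SVP, in electronic energy, moves the barrier, counted from the reactant at its lowest located minimum, by 0.4 kcal/mol, which counts as about the same.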